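Which groups sit on or next to the reacting atoms of `[CH:8]#[N+:3][NH-:2].COC[CH:5]=[CH2:1]>>COC[C@H:5]1[CH:8]=[N:3][NH:2][CH2:1]1`? As drawn, from left to right, this step is a 1,3-dipolar cycloaddition of a nitrile imine to an alkene.

What stands on the nitrile imine? C8 carries one hydrogen and is joined to N3 by a triple bond. N3 carries no hydrogen and bears the formal positive charge. N2, bonded to N3 by a single bond, carries one hydrogen and the formal negative charge. Hydrogen is the sole substituent at both ends of this three-atom chain.

What does the alkene bring? C1 is a methylene end with two hydrogens. C5 carries one hydrogen and a methoxymethyl group. The methylene carbon of that group stands directly on C5 and bears the ether oxygen. The two ends of the double bond therefore carry different groups.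

Which end meets which? C8 bonds to C5, the substituted alkene carbon, and N2 bonds to C1, the methylene end. C8-C5 is a new bond and N2-C1 is a new bond: two bonds form, and no bond breaks. At the saddle point the reacting atoms C8, N3, N2, C1 and C5 form a ring of five atoms.

What becomes of the multiple bonds? C5-C1 drops to a single bond. The link between C8 and N3 is drawn triple in the reactant and double in the product.

What is new in the product? It is a neutral five-membered ring of three carbons and two nitrogens. C5 is a stereocentre in it, bearing the methoxymethyl group and one hydrogen, and N2 bears its hydrogen.

Geometries from B3LYP-D3(BJ)/def2-SVP; on them electronic energies in the gas phase, barriers from the separated molecules. This step's barrier reads 3.6 kcal/mol at B3LYP-D3(BJ)/def2-SVP and 6.7 kcal/mol at ωB97M-V/def2-TZVP, a move by +3.1 kcal/mol. For that change the class's median is +3.7 kcal/mol over 173 steps computed alike; eight of ten lie between +3.0 kcal/mol and +5.3 kcal/mol; this step lies inside that span. What to allow for on a next step of this class computed alike: 1.6 kcal/mol around the barrier at B3LYP-D3(BJ)/def2-SVP with the class's median added, as in eight of ten or more of these steps. For this step too the sum came within the allowance: 7.3 kcal/mol, 0.6 kcal/mol from its barrier at ωB97M-V/def2-TZVP; with nothing added the two barriers lie 3.1 kcal/mol apart; this step is one of the 173 steps counted.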